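As drawn, `CC[CH:9]=[N+:2]=[N-:4].C/[CH:8]=[CH:6]\C=O>>CC[C@@H:9]1[N:2]=[N:4][C@H:6](C=O)[C@@H:8]1C` places an ethyl group and a hydrogen on C9, the carbon end of the chain C9, N2, N4. N2 bears the formal positive charge and N4 the formal negative charge. In the alkene, C8 carries a methyl group, and C6, its neighbour across the double bond, carries the carbonyl group of an aldehyde. Two bonds must form, C9-C8 and N4-C6, and they close a drawn ring of five atoms: C9, N2, N4, C6 and C8. In the product, C9-N2 drops to a single bond and C8-C6 drops to a single bond. The ethyl group and the methyl group stand on neighbouring ring carbons, and the carbonyl group stays on C6, which is now bonded to N4. As drawn, from left to right, this step is a 1,3-dipolar cycloaddition of a diazo compound to an alkene.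

The saddle point and the minima on both sides were optimised at B3LYP-D3(BJ)/def2-SVP. At that saddle point the reacting atoms form a ring of five atoms, and the arrangement is s-cis: the non-reacting carbonyl group on C6 has its oxygen on the same side of its bond to C6 as the double bond C8-C6. Each further level is a single point on those structures. What barrier does each level give for this saddle point, what reaction energy goes with it, and how far apart do the levels stand?

The setting, unless another is named: electronic energy, B3LYP-D3(BJ)/def2-SVP, the gas phase, with a barrier measured from the separated molecules. The step has a 5.2 kcal/mol barrier above the separated molecules, in electronic energy at B3LYP-D3(BJ)/def2-SVP in the gas phase. Passing from the two reactants to the ring product, the calculation arrives at a reaction energy that comes to -29.5 kcal/mol between the separate, relaxed molecules of the two sides, in electronic energy at B3LYP-D3(BJ)/def2-SVP in the gas phase.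

In the first single point the same saddle point carries a 6.4 kcal/mol barrier above the separated molecules, in electronic energy at M06-2X/6-31G(d)//B3LYP-D3(BJ)/def2-SVP in the gas phase. For the overall step there is a reaction energy that comes to -40.2 kcal/mol between the separate, relaxed molecules of the two sides, in electronic energy at M06-2X/6-31G(d)//B3LYP-D3(BJ)/def2-SVP in the gas phase. Set against B3LYP-D3(BJ)/def2-SVP, M06-2X/6-31G(d)//B3LYP-D3(BJ)/def2-SVP raises the barrier, counted from the separated molecules, by 1.2 kcal/mol; both barriers are in electronic energy in the gas phase.

In the second single point the saddle point stands at a 6.2 kcal/mol barrier above the separated molecules, in electronic energy at PBE0-D3(BJ)/def2-TZVP//B3LYP-D3(BJ)/def2-SVP in the gas phase. The ring product goes with a reaction energy that comes to -36.0 kcal/mol between the separate, relaxed molecules of the two sides, in electronic energy at PBE0-D3(BJ)/def2-TZVP//B3LYP-D3(BJ)/def2-SVP in the gas phase.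

In the last single point the step has a 10.4 kcal/mol barrier above the separated molecules, in electronic energy at ωB97X-D/def2-TZVP//B3LYP-D3(BJ)/def2-SVP in the gas phase. The two sides of the reaction are separated by a reaction energy that comes to -34.4 kcal/mol between the separate, relaxed molecules of the two sides, in electronic energy at ωB97X-D/def2-TZVP//B3LYP-D3(BJ)/def2-SVP in the gas phase. Set against B3LYP-D3(BJ)/def2-SVP, ωB97X-D/def2-TZVP//B3LYP-D3(BJ)/def2-SVP raises the barrier, counted from the separated molecules, by 5.2 kcal/mol; both barriers are in electronic energy in the gas phase.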